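`COC[C:7]1([C:4](=O)[N:1]=[N+:2]=[N-:5])CC1`

Start with the bonds: C7-N1 has to form, while C7-C4 and N1-N2 have to break. Along the way C4-N1 rises to a double bond, and N2 and N5 leave as `N#N`. The whole step reads `COC[C:7]1([C:4](=O)[N:1]=[N+:2]=[N-:5])CC1>>COC[C:7]1([N:1]=[C:4]=O)CC1.[N:2]#[N:5]`.

What do we change? Only the group on C7: methoxymethyl in `COC[C:7]1([C:4](=O)[N:1]=[N+:2]=[N-:5])CC1`, phenyl in `[N-:5]=[N+:2]=[N:1][C:4](=O)[C:7]1(c2ccccc2)CC1`. The rest of each molecule, the three-membered ring included, stays the same. Where does the group sit? Directly on C7, an atom that loses its bond to C4 and forms a new one to N1. That leaves you with two open questions. What does this change do to the barrier? And what do you find at each transition state, bond by bond?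

Take the barrier. Energies are given in electronic energy at ωB97M-V/def2-TZVP//B3LYP-D3(BJ)/def2-SVP in the gas phase, unless something else is named, and a barrier is counted from the reactant at its lowest located minimum. Going from the methoxymethyl member to the phenyl member lowers the barrier in electronic energy above the reactant at its lowest located minimum at ωB97M-V/def2-TZVP//B3LYP-D3(BJ)/def2-SVP in the gas phase by 1.7 kcal/mol, from 32.3 kcal/mol to 30.6 kcal/mol.

Now look at the transition states themselves. The bond orders are of Wiberg's kind, in the IAO basis, at B3LYP-D3(BJ)/def2-SVP. The methoxymethyl member has 2.17 Å for C7-N1 and 1.57 Å for C7-C4 and 1.81 Å for N1-N2 at the transition state of the methoxymethyl member. The phenyl member has 2.17 Å for C7-N1 and 1.58 Å for C7-C4 and 1.77 Å for N1-N2 at the transition state of the phenyl member.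

Go to C7 now, the carbon that carries the group, and ask about its two bonds, C7-N1 and C7-C4. The two members are about the same in the C7-N1 distance, the C7-C4 distance, the mean share of their change in bond order that the three forming and breaking bonds have made and the synchronicity, all at the transition state.

Seen from C7, N1-N2 lies beyond C4. How long is it at each transition state? N1-N2 at the transition state of the methoxymethyl member, 1.81 Å, is longer than that bond at the transition state of the phenyl member, 1.77 Å.

Which bond has come furthest within each member? In the methoxymethyl member, at the transition state of the methoxymethyl member, C7-N1 is less advanced than N1-N2, and N1-N2 is further along than C7-C4 at the transition state of the methoxymethyl member. In the phenyl member, at the transition state of the phenyl member, C7-N1 is less advanced than N1-N2, and N1-N2 is further along than C7-C4 at the transition state of the phenyl member.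

And where on the path do these saddle points stand? The transition state is early in both members.

Where does the step end? You arrive at `COCC1(N=C=O)CC1` or `O=C=NC1(c2ccccc2)CC1`, each with a molecule of nitrogen beside it. The reaction energy in electronic energy between the separate, relaxed molecules of the two sides at ωB97M-V/def2-TZVP//B3LYP-D3(BJ)/def2-SVP in the gas phase for the methoxymethyl member, -51.2 kcal/mol, and that for the phenyl member, -50.2 kcal/mol, are about the same.

One last look, with the method that produced the geometries: the barrier in electronic energy above the reactant at its lowest located minimum at B3LYP-D3(BJ)/def2-SVP in the gas phase for the methoxymethyl member, 41.2 kcal/mol, is higher than that for the phenyl member, 38.3 kcal/mol.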